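`c1csc([C:2]#[N+:1][O-:4])c1.CC(=O)[C:3](C)=[CH2:9]`

Notes to self on one saddle point. The ring to watch has five atoms, C2, N1, O4, C3 and C9, and all five carry labels in the drawn reaction: `c1csc([C:2]#[N+:1][O-:4])c1.CC(=O)[C:3](C)=[CH2:9]>>CC(=O)[C@:3]1(C)[O:4][N:1]=[C:2](c2cccs2)[CH2:9]1`. On the left stand two molecules. One has a thiophene ring carrying C2, with C2 triple-bonded to N1 and N1 bonded to O4; N1 has a formal plus charge and O4 a formal minus charge. The other has a double bond between C3 and C9, where C9 is the methylene end and C3 holds a methyl group and an acetyl group. On the right, the five atoms are closed into one ring. Two bonds form: C2-C9 and O4-C3. C9-C3 drops to a single bond. C2-N1 is drawn triple on the left and double on the right, and the formal charges are gone. The step drawn here, read from left to right, is a 1,3-dipolar cycloaddition of a nitrile oxide to an alkene. The saddle point is s-cis: the oxygen of the non-reacting carbonyl group on C3 is on the same side of its bond to C3 as the double bond C9-C3.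

What is the barrier of this one saddle point? How high is it in each kind of energy, and how high at each level on the same geometries? I need a reference point before any number. Energies are given in electronic energy at ωB97M-V/def2-TZVP//B3LYP-D3(BJ)/def2-SVP in the gas phase and a barrier is counted from the separated molecules, unless something else is named. On that footing, the step has a 10.5 kcal/mol barrier above the separated molecules, in electronic energy at ωB97M-V/def2-TZVP//B3LYP-D3(BJ)/def2-SVP in the gas phase.

Now through the kinds of energy, one at a time. Zero-point energy is the vibrational energy that a molecule keeps even in its lowest vibrational state. With that term included, the calculation gives an 11.1 kcal/mol barrier above the separated molecules, in electronic energy with zero-point energy at ωB97M-V/def2-TZVP//B3LYP-D3(BJ)/def2-SVP in the gas phase. Enthalpy is the next kind, and the step there has a 10.8 kcal/mol barrier above the separated molecules, in enthalpy at ωB97M-V/def2-TZVP//B3LYP-D3(BJ)/def2-SVP in the gas phase. Free energy comes next, with a 23.5 kcal/mol barrier above the separated molecules, in free energy (harmonic, 1 atm) at ωB97M-V/def2-TZVP//B3LYP-D3(BJ)/def2-SVP in the gas phase. The low modes are the next thing to change, and the step then shows a 24.6 kcal/mol barrier above the separated molecules, in free energy (low modes after Grimme, 1 atm) at ωB97M-V/def2-TZVP//B3LYP-D3(BJ)/def2-SVP in the gas phase. The standard state is the last switch, and it brings a 21.6 kcal/mol barrier above the separated molecules, in free energy (harmonic, 1 M) at ωB97M-V/def2-TZVP//B3LYP-D3(BJ)/def2-SVP in the gas phase and a 22.7 kcal/mol barrier above the separated molecules, in free energy (low modes after Grimme, 1 M) at ωB97M-V/def2-TZVP//B3LYP-D3(BJ)/def2-SVP in the gas phase.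

Next, hold the geometries still and change the method. Keeping the structures of the saddle point and of the minima on both sides as B3LYP-D3(BJ)/def2-SVP gave them, the barrier in electronic energy above the separated molecules in the gas phase is 5.6 kcal/mol at B3LYP-D3(BJ)/def2-SVP, 8.7 kcal/mol at B3LYP-D3(BJ)/def2-TZVP, 13.4 kcal/mol at M06-2X/def2-TZVP and 10.5 kcal/mol at ωB97M-V/def2-TZVP. Two shifts are worth keeping for later. For the first alternative, set against B3LYP-D3(BJ)/def2-SVP, B3LYP-D3(BJ)/def2-TZVP//B3LYP-D3(BJ)/def2-SVP raises the barrier, counted from the separated molecules, by 3.1 kcal/mol; both barriers are in electronic energy in the gas phase. For the second, set against B3LYP-D3(BJ)/def2-SVP, M06-2X/def2-TZVP//B3LYP-D3(BJ)/def2-SVP raises the barrier, counted from the separated molecules, by 7.8 kcal/mol; both barriers are in electronic energy in the gas phase.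

Last question: where does the step lead, once the product `CC(=O)[C@@]1(C)CC(c2cccs2)=NO1` is reached? The step has a -34.8 kcal/mol reaction energy between the minima at the two ends of the path, in electronic energy at B3LYP-D3(BJ)/def2-SVP in the gas phase. It also has a -46.1 kcal/mol reaction energy between the minima at the two ends of the path, in electronic energy at ωB97M-V/def2-TZVP//B3LYP-D3(BJ)/def2-SVP in the gas phase.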